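`COC[CH2:4][OH:3].COC(=O)C[N:6]=[CH2:8]`

Note to self: start from the drawing. C4 carries O3 with H3 on it, plus H4, and the carbon next to C4 has a methoxy group. On the other partner, N6 is double-bonded to C8, C8 has two hydrogens, and N6 is also joined to a methylene that leads to the ester group. The step as drawn is `COC[CH2:4][OH:3].COC(=O)C[N:6]=[CH2:8]>>COC[CH:4]=[O:3].COC(=O)C[NH:6][CH3:8]`. The step drawn here, read from left to right, is an uncatalysed transfer of two hydrogens from an alcohol to an imine.

Reading the drawing: H4 goes from C4 to C8, and H3 goes from O3 to N6. Two bonds form, H4-C8 and H3-N6. Two break, H4-C4 and O3-H3. As drawn, C4-O3 rises to a double bond and C8-N6 drops to a single bond.

The forecaster thought the methoxy oxygen would do little for the developing aldehyde, so it judged the departure of H4 from C4 the costly part of the step. The forecaster expected H3 to move onto N6 ahead of H4 leaving C4, because it judged N6 a good proton acceptor and the hydroxyl proton acidic. The forecaster expected partial negative charge on O3 from that, and it reasoned that this charge would push H4 from C4 onto C8. It thought the two transfers would stay coupled within a single transition state, so it expected a path of one continuous stage. The forecaster pictured both hydrogens roughly midway at the transition state, and it expected that point to lie near the centre of the path. The forecaster judged the uncatalysed transfer of H4 from C4 to C8 intrinsically demanding, and it based its barrier estimate on that.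

Now the calculation. Unless something else is named, barriers are counted from the complex of the two partners and given in electronic energy, in the gas phase, at B3LYP-D3(BJ)/def2-SVP. By bond order is meant the Wiberg bond order in the IAO basis.

Where does the transition state lie? The transition state is reached at 46% of the stretch of the path in which the bonds change. The atoms to watch are H3 and H4: 46% into the stretch of the path in which the bonds change, the electronic energy at B3LYP-D3(BJ)/def2-SVP in the gas phase stands at 26.9 kcal/mol above the complex of the two partners; H4-C8 is 1.52 Å long (bond order 0.32), H3-N6 is 1.17 Å long (0.57), H4-C4 is 1.25 Å long (0.60), O3-H3 is 1.34 Å long (0.32).

Next, the height of the climb. The calculation gives a 33.5 kcal/mol barrier in electronic energy above the complex of the two partners at ωB97M-V/def2-TZVP//B3LYP-D3(BJ)/def2-SVP in the gas phase. The path itself carries a 26.9 kcal/mol barrier in electronic energy above the complex of the two partners at B3LYP-D3(BJ)/def2-SVP in the gas phase. The blind forecast of 34.0 kcal/mol for the barrier in electronic energy above the complex of the two partners at B3LYP-D3(BJ)/def2-SVP in the gas phase proved 7.1 kcal/mol too high.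

On position along the path, the blind forecast that the transition state would be central holds: at the transition state the four forming and breaking bonds stand, on average, at 48% of their change in bond order; under 40% counts as early and over 60% as late, so it is central; the per cent of the stretch measures something else, the place on the way.

Do the bonds change together or one after the other? H3-N6 has made half of its change by 42% of the stretch of the path in which the bonds change, and O3-H3 has made half of its change by 42% of that stretch. H4-C8 has made half of its change by 54% of that stretch, and H4-C4 has made half of its change by 53% of that stretch. Turning to the sequence: the blind forecast that H3-N6 would change before H4-C4 along the path has the numbers leaning in its favour: they put H3-N6 ahead, though not by enough on every measure for a firm call. The forecast that the path would run in one stage holds: the path has a single stage.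

Next stop, with the eye on H4-C4 and O3-H3: 96% into the stretch of the path in which the bonds change, the electronic energy at B3LYP-D3(BJ)/def2-SVP in the gas phase stands at 3.4 kcal/mol above the complex of the two partners; H4-C8 is 1.11 Å long (bond order 0.87), H3-N6 is 1.02 Å long (0.86), H4-C4 is 1.89 Å long (0.06), O3-H3 is 1.85 Å long (0.05). The path goes on beyond the point at 96% of that stretch: the energy there is still 7.8 kcal/mol above the minimum at the product end of the path. The two ends of the path differ by a -4.4 kcal/mol reaction energy in electronic energy between the minima at the two ends of the path at B3LYP-D3(BJ)/def2-SVP in the gas phase.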